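Read off the drawing, the reactant `C=[CH:6][O:3][C:2](=O)[C:9]#N` is a vinyl group joined through an ester oxygen to a carbonyl carbon that also carries a cyano group. C6 is the inner vinyl carbon, double bonded to a terminal methylene and single bonded to O3. O3 is single bonded to C2. C2 has its carbonyl oxygen and is single bonded to the cyano carbon C9, which is triple bonded to nitrogen. The products are `O=C=O` and `C=CC#N`.

Setting the two sides next to each other gives the list of changes. C6-O3 breaks. C2-C9 breaks. C6-C9 forms, so the cyano group sits on the vinyl carbon in the product. C2-O3 rises to a double bond. The four atoms C6, O3, C2 and C9 make a ring of four at the saddle point, and no hydrogen takes part.

What would one expect from the structures alone? The forecaster reasoned that a four-membered arrangement gives poor overlap for moving a group from one end of a three-atom unit to the other, and it reasoned that this should make the step costly. The forecaster thought the cyano group should be a helpful migrating group, since its multiple bond could interact with C2 and C6 at once. It also expected the emerging carbon dioxide fragment to pull the reaction forward. On the two breaking bonds, the forecaster argued that oxygen should be the better leaving partner and that the carbonyl could absorb the developing charge. The forecaster concluded that C6-O3 would be more advanced than C2-C9, which it expected to hang on until the new bond took over. It therefore expected C6-O3 to be stretched further than C2-C9.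

How long are the three bonds at the saddle point? The calculation gives 1.77 Å for C6-C9 and 1.84 Å for C2-C9 and 1.84 Å for C6-O3 at the transition state. On the carbon-carbon bond that breaks: the forecast of 1.85 Å for C2-C9 is 0.01 Å longer than the calculated value and counts as a hit. On the carbon-oxygen bond that breaks: the forecast of 2.05 Å for C6-O3 is 0.21 Å longer than the calculated value.

Distances between different pairs of elements are awkward to set against each other, and bond orders are the handier measure. For what comes next, bond orders are Wiberg bond orders in the IAO basis and charges are IAO charges, at B3LYP-D3(BJ)/def2-SVP on the data set's geometries. The calculation gives a bond order of 0.40 for C6-O3 at the transition state and a bond order of 0.45 for C2-C9. As shares of each bond's own change: C6-O3 has made 59% of its change in bond order, and C2-C9 has made 55% of its change in bond order. On these two breaking bonds: the blind forecast that C6-O3 would be further along than C2-C9 at the transition state does not hold: C6-O3 and C2-C9 are about equally far along at the transition state. For the new bond, C6-C9 has made 54% of its change in bond order at the transition state. The bond inside the departing fragment shows a bond order of 1.43 for C2-O3. For all of them, the calculation gives a synchronicity of 0.97 at the transition state, and the transition state is central.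

Does much charge pile up in the ring? The calculation gives O3 with a charge of -0.39 e at the transition state and C2 with a charge of 0.61 e. The two carbons of the new bond show C6 with a charge of 0.07 e and C9 with a charge of -0.05 e.

Now the energies, with the convention stated once: barriers are counted from the reactant as the data set optimised it on its own; unless something else is named they are given in electronic energy, in the gas phase, at B3LYP-D3/TZVP. The RGD1 data set gives the energies, at B3LYP-D3/TZVP; ours, on the set's geometries, are the bond orders and charges, at B3LYP-D3(BJ)/def2-SVP; the set assigned the saddle point to this reaction with a trained classifier, and it reports no path followed from it at a DFT level. How high is the climb? The calculation gives a 77.6 kcal/mol barrier in electronic energy at B3LYP-D3/TZVP in the gas phase (above the reactant as the data set optimised it on its own). On the barrier: the blind forecast of 52.0 kcal/mol for the barrier in electronic energy at B3LYP-D3/TZVP in the gas phase (above the reactant as the data set optimised it on its own) lies 25.6 kcal/mol under the calculated value. For the two sides the calculation gives a reaction energy of -28.8 kcal/mol in electronic energy at B3LYP-D3/TZVP in the gas phase (between the molecules of the two sides, each as the data set optimised it on its own). For the way back the calculation gives a reverse barrier in electronic energy at B3LYP-D3/TZVP in the gas phase (above the separate products, each as the data set optimised it on its own) that comes to 106.4 kcal/mol.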